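The forecaster could see the structures, the bonds that change, the level, the medium and what was asked, and it could see no number from the calculation. Here is what it had in front of it: `C[Si](C)(C)[N:2]=[N+:3]=[N-:8].c1cc(C[C:6]#[CH:7])co1>>C[Si](C)(C)[n:2]1[n:3][n:8][cH:7][c:6]1Cc1ccoc1`.

As drawn, from left to right, this step is a 1,3-dipolar cycloaddition of an azide to an alkyne.

Partner A is `C[Si](C)(C)[N:2]=[N+:3]=[N-:8]`, which bears N2, N3 and N8, and partner B is `[CH:7]#[C:6]Cc1ccoc1`, which bears C6 and C7.

Reading the drawing first: N2 carries the trimethylsilyl group, and N8 is the terminal azide nitrogen. C6 carries the methylene link to the furan ring, and C7 is the terminal alkyne carbon with its hydrogen. Two bonds form, N2-C6 and N8-C7. The product is a five-membered ring of three nitrogens and two carbons, in which the silyl group and the methylene arm stand on neighbouring ring atoms.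

The forecaster reasoned that the silyl group next to the arm on C6 would make N2-C6 the more reluctant bond to close. It expected N2-C6 to be the longer of the two forming bonds at the transition state and N8-C7 to the bare terminal carbon to be the shorter. Both bonds should still be long at that point.

For the barrier, the forecaster judged the alkyne unactivated and the silyl azide an ordinary dipole. It reasoned that neither frontier orbital gap would be narrowed much. The barrier should then resemble that of a plain alkyl azide with a plain alkyl alkyne, and the forecaster assumed the silyl group at the N2-C6 end would raise it somewhat.

For the look of the transition state, the forecaster reasoned that the forming bonds would be distant from their final lengths and the triple bond only slightly stretched. It inferred that a strongly exothermic reaction would go with an early transition state.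

Now the calculation, starting with the shape of the path. The path runs in one stage.

The optimised saddle point has an N2-C6 distance of 2.21 Å at the transition state. The forecast of 2.35 Å for N2-C6 came out 0.14 Å too long, which counts as a hit. At the other end of the azide the structure shows an N8-C7 distance of 2.08 Å. The forecast of 2.15 Å for N8-C7 came out 0.07 Å too long, which counts as a hit. For scale, the product end of the path has an N2-C6 distance of 1.37 Å at the product end of the path and an N8-C7 distance of 1.36 Å.

Next, how far the bonding has moved at the saddle point. By bond order is meant the Wiberg bond order in the IAO basis, by charge the IAO charge, at B3LYP-D3(BJ)/def2-SVP. The forming bonds carry a bond order of 0.29 for N2-C6 at the transition state and a bond order of 0.35 for N8-C7. Inside the partners the calculation has a bond order of 1.49 for N2-N3, a bond order of 2.07 for N3-N8 and a bond order of 2.51 for C6-C7. Measured against the whole path, N2-C6 stands at 23% of its change in bond order, and N8-C7 stands at 26% of its change in bond order. N8-C7 and N2-C6 are about equally far along at the transition state. On average the two forming bonds stand at 25% of their change in bond order at the transition state, alongside a synchronicity of 0.93 at the transition state. As for where the saddle point sits on the path, the blind forecast that the transition state would be early holds: this is an early transition state.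

Now the energies. The setting, unless another is named: electronic energy, ωB97M-V/def2-TZVP//B3LYP-D3(BJ)/def2-SVP, the gas phase, with a barrier measured from the separated molecules. From the two reactants to the product the calculation has a reaction energy of -68.5 kcal/mol at ωB97M-V/def2-TZVP//B3LYP-D3(BJ)/def2-SVP in the gas phase, in electronic energy, between the separate, relaxed molecules of the two sides.

What does the climb consist of? Getting the azide into shape takes 21.8 kcal/mol of electronic energy to distort partner A into its transition-state shape at B3LYP-D3(BJ)/def2-SVP in the gas phase. The alkyne needs 9.9 kcal/mol of electronic energy to distort partner B into its transition-state shape at B3LYP-D3(BJ)/def2-SVP in the gas phase. Against these stands an electronic interaction energy of -18.4 kcal/mol between the two distorted partners at the transition state at B3LYP-D3(BJ)/def2-SVP in the gas phase. The 21.8 kcal/mol of electronic energy to distort partner A, the 9.9 kcal/mol of electronic energy to distort partner B and the electronic interaction energy of -18.4 kcal/mol between them add up to the barrier of 13.3 kcal/mol in electronic energy above the separated molecules at B3LYP-D3(BJ)/def2-SVP in the gas phase.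

The calculation puts the step at a 19.8 kcal/mol barrier at ωB97M-V/def2-TZVP//B3LYP-D3(BJ)/def2-SVP in the gas phase, in electronic energy, above the separated molecules. The blind forecast of 25.0 kcal/mol for the barrier in electronic energy above the separated molecules at ωB97M-V/def2-TZVP//B3LYP-D3(BJ)/def2-SVP in the gas phase came out 5.2 kcal/mol too high.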